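Let us put the step on the board: `N#CC[C:8]1=[C:5](C(F)(F)F)[CH2:3][C:1](=[O:9])[CH2:2]1>>N#CC[C:8]([C:5](C(F)(F)F)=[CH2:3])=[CH2:2].[C-:1]#[O+:9]`.

Two ring bonds have to go: C3-C1 and C2-C1 break, and C1 leaves the ring with O9 attached. C1-O9 is drawn double in the ketone and triple in carbon monoxide. In the four-carbon chain that remains, C3-C5 rises to a double bond, C8-C2 rises to a double bond, and C5-C8 drops to a single bond. Every bond that gains order joins atoms already bonded in the reactant, and the list holds no bond between atoms that start apart.

As drawn, from left to right, this step is a cheletropic loss of carbon monoxide from a cyclic ketone to a diene.

Let us read the reactant atom by atom. The ring has five members: C1, C2, C8, C5 and C3. C1 carries O9 and stands between the two methylene carbons, C2 and C3. C8 and C5 share the ring double bond. C2 is joined to C8, and C8 bears the side chain that ends in the cyano group. C3 is joined to C5, and C5 bears the trifluoromethyl group. The two substituents differ, so the two bonds that break are different bonds, and the ring has no mirror relation between its two halves. On the right of the arrow, C3 and C2 are the methylene ends of the diene, and C5 and C8 are its inner carbons, each with its substituent in place.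

We shall follow C3-C1 and C2-C1 along the path through their lengths and bond orders; by bond order is meant the Wiberg bond order in the IAO basis.

What is open? Where on the path does the transition state lie? Do C3-C1 and C2-C1 change together, or one after the other? How high is the barrier, and where does the product end stand against the reactant end?

For the energies we need one convention: unless something else is named, an energy here is an electronic energy at B3LYP-D3(BJ)/def2-SVP in the gas phase, and a barrier is counted from the minimum at the reactant end of the path.

We look at C1 and its two ring neighbours, C3 and C2. In the calculation, at 4% of the stretch of the path in which the bonds change the electronic energy at B3LYP-D3(BJ)/def2-SVP in the gas phase is 19.2 kcal/mol above the minimum at the reactant end of the path, with C3-C1 at 1.58 Å (bond order 0.91), C2-C1 at 1.62 Å (0.89).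

Now we move along the path and keep our eyes on the same two distances and the same two bond orders. Then, at 51% of that stretch the energy is 53.6 kcal/mol, with C3-C1 at 2.07 Å (bond order 0.45), C2-C1 at 2.15 Å (0.40). The point at 51% of that stretch is not the path's end: its energy stands 24.8 kcal/mol above the minimum at the product end of the path. The step has a 28.8 kcal/mol reaction energy in electronic energy between the minima at the two ends of the path at B3LYP-D3(BJ)/def2-SVP in the gas phase.

So where is the transition state? The transition state comes at 52% of the stretch of the path in which the bonds change. Judged by how far the bond changes have come, the transition state is central.

How many stages does the path have? The path has a single stage.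

Now the two bonds to C1 side by side: do they keep pace? At the transition state, C2-C1 and C3-C1 are about equally far along. C2-C1 reaches half of its change at 45% of the stretch of the path in which the bonds change. On the other side of the ring, C3-C1 reaches half of its change at 49% of that stretch.

How high is the climb? The calculation gives a barrier of 53.6 kcal/mol in electronic energy above the minimum at the reactant end of the path at B3LYP-D3(BJ)/def2-SVP in the gas phase. Beside it stands a barrier of 55.3 kcal/mol in electronic energy above the minimum at the reactant end of the path at ωB97M-V/def2-TZVP//B3LYP-D3(BJ)/def2-SVP in the gas phase. This step's reaction energy is better taken from ωB97M-V/def2-TZVP, which on the same geometries gives +23.7 kcal/mol.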